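What sits on the reacting atoms? In `[CH2:1]=[CH:7]/[CH:2]=[CH:4]\[C:8](=[O:5])[Si](C)(C)C` the trimethylsilyl group stands on C8, the carbonyl carbon, and O5 is the carbonyl oxygen on that same carbon. C4 is bonded to C8 and bears one hydrogen. C2 is joined to C4 by a double bond, drawn cis, and bears one hydrogen as well. C7 comes next, and C1 is the methylene end of the chain, doubly bonded to C7. The two atoms at the ends of the chain are O5 and C1. The drawn product `C[Si](C)(C)C1=CC=CCO1` has a ring of six atoms, with the silyl group still on a ring carbon.

Which bonds must change to get there? C1-O5 forms. C7-C2 rises to a double bond, and so does C4-C8. C1-C7, C2-C4 and C8-O5 each drop to a single bond. All three double bonds drawn in the reactant are among these. The drawings fix the atoms and the bonds at the two ends of the reaction, and they hold no height.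

As drawn, from left to right, this step is a 6 pi electrocyclic ring closure.

What could be said before any calculation? The forecaster reasoned that with no polar substituent on C1 the step should stay free of strong charge separation. The forecaster concluded that a single concerted motion should shift the double bonds in step with the forming bond, and that the path should run in one stage. The forecaster assumed that the step would release some energy, and that the transition state should sit roughly midway. The forecaster reasoned that the silyl group on C8 should raise the energy of the carbonyl through weak electron donation, and that this should slightly lower the barrier. It guessed a figure for that barrier from the structures alone.

What has to be known to test all this? Three things: how high the path climbs, where its summit lies among the bond changes, and how many stages it has. A sceptic wants each of these answered by a number or a plain finding from the calculation. Two conventions come in here.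

Barriers are counted from the minimum at the reactant end of the path; unless something else is named they are given in electronic energy, in the gas phase, at B3LYP-D3(BJ)/def2-SVP. Charges are IAO charges and bond orders are Wiberg bond orders in the IAO basis.

The bond to watch along the path is C1-O5, the one bond that the drawn structures show as new. Where do its two atoms stand near the start of the stretch? At 3% of the stretch of the path in which the bonds change the electronic energy at B3LYP-D3(BJ)/def2-SVP in the gas phase is 7.9 kcal/mol above the minimum at the reactant end of the path, with C1-O5 at 2.37 Å (bond order 0.11).

The next thing to know is the summit of the path: how high does it go? The calculation gives an 11.7 kcal/mol barrier in electronic energy above the minimum at the reactant end of the path at B3LYP-D3(BJ)/def2-SVP in the gas phase. Beside it stands an 11.8 kcal/mol barrier in electronic energy above the minimum at the reactant end of the path at ωB97M-V/def2-TZVP//B3LYP-D3(BJ)/def2-SVP in the gas phase. The blind forecast of 22.0 kcal/mol for the barrier in electronic energy above the minimum at the reactant end of the path at B3LYP-D3(BJ)/def2-SVP in the gas phase lies 10.3 kcal/mol over the calculated value.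

Where, then, does that summit stand among the bond changes? The transition state lies at 43% of the stretch of the path in which the bonds change. As to its position, the blind forecast that the transition state would be central does not hold: judged by how far the bond changes have come, the transition state is early.

How many stages does the path have? The forecast that the path would run in one stage holds: the path runs in one stage.

And the new carbon-oxygen bond itself: at what point has it gone through its change? C1-O5 is half changed at 54% of the stretch of the path in which the bonds change.

One more look at C1 and O5, this time on the product side of the summit, is still needed. What stands between these two atoms there? At 75% of the stretch of the path in which the bonds change the electronic energy at B3LYP-D3(BJ)/def2-SVP in the gas phase is 5.3 kcal/mol above the minimum at the reactant end of the path, with C1-O5 at 1.71 Å (bond order 0.72). The point at 75% of that stretch is not the path's end: its energy stands 14.5 kcal/mol above the minimum at the product end of the path. The step comes with a reaction energy of -9.2 kcal/mol in electronic energy between the minima at the two ends of the path at B3LYP-D3(BJ)/def2-SVP in the gas phase.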